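On the left of `c1(cc(OC)c(c(OC)c1)OC)-c1cc(/[CH:7]=[CH:1]/[C:2](c2ccccc2)=O)nc2n1nc(c2)-c1ccccc1.C(C(=O)OC)[S-:9]>>c1ccc(-c2nn3c(cc(nc3c2)[C@@H:7](/[CH:1]=[C:2](/c2ccccc2)[O-])[S:9]CC(OC)=O)-c2cc(OC)c(c(c2)OC)OC)cc1`, C7 carries the fused ring system of the substrate, with its phenyl and trimethoxyphenyl groups, and is double-bonded to C1. C1 is joined to C2, the carbonyl carbon that bears a phenyl ring. S9 is the anionic sulfur of the thioglycolate thiolate, and a methylene group links it to the ester group.

Which bonds change? Between the two sides, C7-S9 forms, C7-C1 and the carbonyl bond at C2 drop to single bonds and C1-C2 becomes double. In the product the negative charge sits on the oxygen on C2. Read left to right, the step is a conjugate addition of a thiolate to an unsaturated carbonyl compound.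

What might the structures allow? The forecaster was given the structures, the bonds that change, the method and the questions, but no number. The forecaster reasoned that the benzoyl group and the fused ring would draw density out of the alkene and activate C7. It thought that the bare thiolate would be reactive in the gas phase. It reasoned that the partners would be bound by charge-dipole attraction before reaction. The forecaster argued that giving up these contacts and the conjugation of the alkene would cost energy. The barrier was expected to come from this balance. The forecaster expected a long forming bond at the transition state, given the large radius of sulfur. The energies and coordinates stem from OrbMol v2 (a neural network potential). The potential imitates ωB97M-V with def2-TZVPD. Energies and geometries both include a correction from a small network trained on related steps at the potential's target DFT level.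

How far apart do the two reacting atoms stand? The computation finds C7-S9 of length 2.26 Å in the transition structure, beside a C7-S9 separation of 1.95 Å at the path's end. The blind forecast of 2.45 Å for C7-S9 at the transition state is 0.19 Å longer than the calculated value.

How far have the bonds changed at the transition state? Wiberg bond orders and charges were computed with GFN2-xTB. The computed structure has a C7-S9 bond order of 0.41 at the transition state, with a C7-C1 bond order of 1.40 and a C1-C2 bond order of 1.25.

Which partner gives electrons? The thioglycolate thiolate has given up electron density at the saddle point, and the substrate has taken up electron density at the transition state.

How large is the barrier? The scale is gas-phase electronic energy, from the partners' complex. The computation yields a 6.2 kcal/mol barrier. The blind forecast of 6.0 kcal/mol for the barrier lies 0.2 kcal/mol under the calculated value. One conformer and arrangement of the partners was followed, and a lower one may exist.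

Where does the step finish? The balance of the step is a reaction energy of 4.8 kcal/mol between the path's two minima. In one direction, forward or back, the barrier lies near the method's error. The saddle point lies below the separated partners.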